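`CC(C)(C)[C:6]([CH:2]=[CH2:3])=[CH2:8].C[C:4]#[C:9]C#N`

One group changes between these two reactions, and it sits on C6 of the diene. In the tert-butyl member the reaction is drawn as `CC(C)(C)[C:6]([CH:2]=[CH2:3])=[CH2:8].C[C:4]#[C:9]C#N>>CC(C)(C)[C:6]1=[CH:2][CH2:3][C:4](C)=[C:9](C#N)[CH2:8]1`. The cyclopropyl member swaps tert-butyl for cyclopropyl and starts from the diene `C=CC(=C)C1CC1`, and its alkyne is again `C[C:4]#[C:9]C#N`, with a methyl group on C4 and the cyano group on C9.

Now read the drawing for what has to happen. C3 bonds to C4 and C8 bonds to C9. Two new bonds form, so a ring of six carbons closes. C2-C6 rises to a double bond, while C3-C2 and C6-C8 drop to single bonds, and the triple bond C4-C9 ends up as a double bond.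

C6 is an inner carbon of the diene and takes part in neither new bond. Its group stands next to C8, one end of the diene, and C3, the other end, lies two bonds from C6.

That placing leaves several questions open. How high is the barrier with each group? Does C8-C9, the new bond beside the changed group, come along differently from C3-C4? Do the four joining carbons carry different charges? Where does each reaction end?

Unless something else is named, an energy here is an electronic energy at ωB97M-V/def2-TZVP on geometries from B3LYP-D3(BJ)/def2-SVP in the gas phase and a barrier is counted from the separated molecules. On the barrier itself, going from the tert-butyl member to the cyclopropyl member raises the barrier in electronic energy above the separated molecules at ωB97M-V/def2-TZVP//B3LYP-D3(BJ)/def2-SVP in the gas phase by 2.3 kcal/mol, from 19.7 kcal/mol to 22.0 kcal/mol.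

Next come the transition states, where the reacting atoms form a ring of six atoms in each member. The bond orders are of Wiberg's kind, in the IAO basis and the charges are IAO charges, at B3LYP-D3(BJ)/def2-SVP. As for the position of the saddle point along the path, the transition state is early in both members.

The bond to ask about next is C8-C9, one atom from the changed group. Then comes C3-C4 at the other end of the diene, and then the charges on the joining carbons. The two members are about the same in the share of its change in bond order that C3-C4 has made, the share of its change in bond order that C8-C9 has made, the charge on C3, the charge on C8, the charge on C4 and the charge on C9, all at the transition state.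

The tert-butyl member ends at `CC1=C(C#N)CC(C(C)(C)C)=CC1` and the cyclopropyl member at `CC1=C(C#N)CC(C2CC2)=CC1`. For these two end points, the reaction energy in electronic energy between the separate, relaxed molecules of the two sides at ωB97M-V/def2-TZVP//B3LYP-D3(BJ)/def2-SVP in the gas phase for the cyclopropyl member, -65.4 kcal/mol, is higher than that for the tert-butyl member, -67.1 kcal/mol.

A final look at the barriers comes from the method that supplied the geometries. The barrier in electronic energy above the separated molecules at B3LYP-D3(BJ)/def2-SVP in the gas phase for the tert-butyl member, 13.6 kcal/mol, is lower than that for the cyclopropyl member, 16.4 kcal/mol.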